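The methoxy member is `COc1cccc[c:8]1[O:4][C:2](SC)=[S:1]>>COc1cccc[c:8]1[S:1][C:2](SC)=[O:4]`, and the phenoxy member is `CS[C:2](=[S:1])[O:4][c:8]1ccccc1Oc1ccccc1>>CS[C:2]([S:1][c:8]1ccccc1Oc1ccccc1)=[O:4]`. Read from left to right, both reactions drawn here are of one class: each is a 1,3 shift of an aryl group from oxygen to sulfur in O-aryl thiono compounds.

What stays the same in both reactions is the reacting end. A benzene ring carries O4 on its ring carbon C8; O4 is bonded to C2; C2 is double-bonded to the sulfur S1 and also holds a methylthio group. Each starting molecule is an aryl methyl dithiocarbonate, with the aryl group tied to the thiocarbonyl carbon through oxygen. In both members one bond forms, C8-S1, and one breaks, C8-O4. In the same step O4-C2 rises to a double bond and C2-S1 drops to a single bond. C2 keeps its methylthio group, and the ring stays whole. The one group that is changed sits on the ring carbon right next to C8: a neighbour of the atom that gains one bond and loses another. In the methoxy member that group is a methoxy group, an oxygen bearing a methyl. In the phenoxy member it is a phenoxy group, an oxygen bearing a second benzene ring. Each product is an isomer of its starting molecule, an aryl methyl dithiocarbonate with the aryl group now on S1 and with C2 double-bonded to O4 as a carbonyl. The methoxy or phenoxy group stays on its ring carbon beside C8, which now bears sulfur.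

Both kinds of energy rest on the geometries computed at B3LYP-D3(BJ)/def2-SVP, and the harmonic frequencies are computed there too; either member's barrier starts from the reactant at its lowest located minimum; a gap is called only where it is larger than 1.0 kcal/mol; all barriers here come from one level, B3LYP-D3(BJ)/def2-SVP, in the gas phase; the free energies are for 298.15 K, each molecule taken as an ideal gas at 1 atm. In electronic energy the calculation gives 41.5 kcal/mol for the methoxy member and 40.8 kcal/mol for the phenoxy member: the two lie 0.7 kcal/mol apart, too close to call. In free energy the barrier is 40.6 kcal/mol for the methoxy member and 39.4 kcal/mol for the phenoxy member; the gap is 1.2 kcal/mol, and the lower barrier is the phenoxy member's. The methoxy member's barrier moves by -0.9 kcal/mol from electronic energy to free energy, the phenoxy member's by -1.4 kcal/mol; taken as the phenoxy member's barrier less the methoxy member's, the gap is -0.7 kcal/mol in electronic energy and -1.2 kcal/mol in free energy, a move of 0.5 kcal/mol. Across 160 counted pairs of 145 reactions in this class, a barrier's move has a median size of 1.4 kcal/mol, a gap's move one of 0.3 kcal/mol, and eight of ten gaps move by no more than 0.5 kcal/mol; 41 of the pairs have a gap that is called in electronic energy: in free energy the order is kept in 29 of these, turned round in none and too close to call in 12; the class's count takes in this pair too. For a further pair of this class, carry the gap over from electronic energy to free energy unchanged and allow 0.5 kcal/mol, which covers eight cases of ten; a barrier by itself moves by 1.4 kcal/mol in the median, at least twice as far as a gap (0.3 kcal/mol); these numbers leave aside how near the harmonic treatment comes to the truth. With 0.5 kcal/mol, the move of this pair's gap lies within the allowance of 0.5 kcal/mol; and an order that cannot be called in electronic energy is called in free energy: the lower barrier is the phenoxy member's.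

How often such an estimate holds was counted on some computed cases of the class; for further cases it may hold less often.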